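`O=[C:5]=[CH:9]Br.C1COC([CH:7]=[O:2])O1`

What changes in this ring closure when the bromine on C9 of the ketene gives way to fluorine?

Start with the drawings. `O=[C:5]=[CH:9]Br` carries a bromine on C9, `O=[C:5]=[CH:9]F` carries a fluorine on C9, and each meets the aldehyde `[O:2]=[CH:7]C1OCCO1`. In that aldehyde, C7 is the carbonyl carbon and O2 its oxygen. The product `O=[C:5]1[O:2][C@H:7](C2OCCO2)[C@H:9]1Br` is drawn with a four-membered lactone ring. Two bonds form, C9-C7 and C5-O2. C9 is one end of the new C9-C7 bond, so the changed group sits directly on an atom that gains a bond.

The forecaster reasoned that the aldehyde oxygen O2 would attack C5 and that negative charge would then collect on C9. The forecaster judged that the barrier should depend on how well the halogen could stabilise that charge. It argued that fluorine would be a poor partner for a carbanion because its lone pairs would repel the filled orbital on C9. It thought that bromine would stabilise the neighbouring negative charge well. The forecaster concluded that the bromo member would have the lower barrier and that a definite gap would separate the two members.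

What follows is electronic energy at ωB97M-V/def2-TZVP on geometries from B3LYP-D3(BJ)/def2-SVP in the gas phase wherever nothing else is named, with each barrier counted from the separated molecules. The blind forecast that the bromo member would have the lower barrier does not hold: the barrier in electronic energy above the separated molecules at ωB97M-V/def2-TZVP//B3LYP-D3(BJ)/def2-SVP in the gas phase for the fluoro member, 10.1 kcal/mol, is lower than that for the bromo member, 15.7 kcal/mol. On the size of the gap, the blind forecast of 2.5 kcal/mol for the gap by which the bromo member would lie below the other, both barriers taken in electronic energy above the separated molecules at ωB97M-V/def2-TZVP//B3LYP-D3(BJ)/def2-SVP in the gas phase, came out 8.1 kcal/mol too large. In the calculation, the barrier in electronic energy above the separated molecules at ωB97M-V/def2-TZVP//B3LYP-D3(BJ)/def2-SVP in the gas phase of the bromo member lies 5.6 kcal/mol above that of the fluoro member.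

Now look inside each transition state, one bond at a time. The bond orders are of Wiberg's kind, in the IAO basis and the charges are IAO charges, at B3LYP-D3(BJ)/def2-SVP. The halogen stands on C9. The bond to ask about next is C9-C7. The share of its change in bond order that C9-C7 has made at the transition state of the bromo member, 33%, is larger than that at the transition state of the fluoro member, 26%. Placed along the path, the transition state is early in both members. Then come the other new bond, C5-O2, and the aldehyde carbon C7. The two members are about the same in the share of its change in bond order that C5-O2 has made and the charge on C7, all at the transition state. The step ends in the drawn lactones, and the reaction energy in electronic energy between the separate, relaxed molecules of the two sides at ωB97M-V/def2-TZVP//B3LYP-D3(BJ)/def2-SVP in the gas phase for the bromo member, -42.2 kcal/mol, is higher than that for the fluoro member, -50.4 kcal/mol.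

Now return to the atoms of the forming ring. Back on C9, the atom with the halogen, the charge on C9 at the transition state of the bromo member, -0.38 e, is more negative than that at the transition state of the fluoro member, -0.04 e. At the aldehyde oxygen, the charge on O2 at the transition state of the fluoro member, -0.38 e, is more positive than that at the transition state of the bromo member, -0.41 e. C5 stands between C9 and O2 in the drawn product. The charge on C5 at the transition state of the fluoro member, 0.42 e, is more negative than that at the transition state of the bromo member, 0.47 e. Does the barrier go along with the charge on C5 in this pair? In this pair the lower barrier in electronic energy above the separated molecules at ωB97M-V/def2-TZVP//B3LYP-D3(BJ)/def2-SVP in the gas phase goes with the less positive charge on C5 at the transition state.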